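From `[CH:5]#[N+:7][S-:2].C[C:9]#[CH:1]>>C[c:9]1[s:2][n:7][cH:5][cH:1]1`, the bonds to make are C5-C1 and S2-C9, and no bond is broken outright. The step drawn here, read from left to right, is a 1,3-dipolar cycloaddition of a nitrile sulfide to an alkyne.

Notes on the left side: `[CH:5]#[N+:7][S-:2]` is the parent nitrile sulfide. Its reacting ends are C5, which carries one hydrogen, and S2, which carries the formal negative charge; the formal positive charge is on N7. The partner `[CH:1]#[C:9]C` is propyne, with C1 as the terminal carbon carrying one hydrogen and C9 as the carbon bearing the methyl group. Right side: `C[c:9]1[cH:1][cH:5][n:7][s:2]1` is a methyl-substituted isothiazole, one five-membered ring with sulfur and nitrogen adjacent. In the product, sulfur is bonded to the methyl-bearing carbon and the two hydrogen-bearing carbons are neighbours. C5-N7 and C1-C9 are triple on the reactant side and double in a Kekulé drawing of the product. The formal charges on N7 and S2 are absent on the product side.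

Each reaction energy is the difference between the separate, relaxed molecules of the two sides: what the product side has, less what the reactant side has; the class is one in which two molecules become one; the geometries, the harmonic frequencies and the energies all come from one level, B3LYP-D3(BJ)/def2-SVP in the gas phase; 298.15 K, every species an ideal gas at 1 atm. This step has an electronic reaction energy of -83.6 kcal/mol; in free energy it stands at -67.7 kcal/mol: a correction of +15.9 kcal/mol. +12.1 kcal/mol is the entropy term by itself: two freely moving molecules have become one, which trades translation and rotation for vibration; the rest of the correction, +3.8 kcal/mol, is zero-point energy and thermal enthalpy. Across all classes, over 22,021 computed steps in which two molecules become one (none larger than 28 non-hydrogen atoms), the median correction is +18.1 kcal/mol, four in five from +16.1 kcal/mol to +19.7 kcal/mol; for a step whose class is not counted, that gives: electronic reaction energy plus 18.1 kcal/mol, margin 2.0 kcal/mol. That margin comes from the classes counted, most of them cycloadditions, and does not hold for every class: many steps that join two molecules add only about 15 kcal/mol. The 396 steps counted for this class have their median correction at +17.4 kcal/mol, and four in five of the corrections lie between +15.9 kcal/mol and +19.4 kcal/mol; this step lies at the lower end of that range. To estimate the reaction energy in free energy of a further step of this class, add 17.4 kcal/mol to its electronic reaction energy and allow 2.0 kcal/mol (how far that range reaches from its median); the two margins come from how far the corrections scatter; the error of the level itself is in neither. Here the rule by the count of molecules yields -65.5 kcal/mol and the calculation -67.7 kcal/mol: a gap of 2.2 kcal/mol, outside that rule's margin of 2.0 kcal/mol. The class's rule yields -83.6 kcal/mol plus 17.4 kcal/mol, that is -66.2 kcal/mol, and leaves 1.5 kcal/mol to the computed -67.7 kcal/mol: inside the class's margin of 2.0 kcal/mol; of the two the class's rule lands nearer.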